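Start with the drawing: `[CH:3]#[N+:7][CH2-:6].FC(F)C[C:5]#[CH:1]>>FC(F)C[C:5]1=[CH:1][CH:3]=[N:7][CH2:6]1`. On the left, C3 carries a hydrogen and is triply bonded to N7, which bears the formal positive charge. N7 is joined to the methylene end C6, which bears the formal negative charge. In the other molecule, C1 is the terminal alkyne carbon with its hydrogen, and C5 carries a methylene group that leads on to a difluoromethyl group. Two bonds form, C3-C1 and C6-C5. The product holds a five-membered ring. As drawn, from left to right, this step is a 1,3-dipolar cycloaddition of a nitrile ylide to an alkyne.

The forecaster judged the ylide very reactive on account of high-lying frontier orbitals. It reasoned that the linear dipole would need to bend only a little. It also reasoned that the carbanion-like C6 would prefer the unsubstituted carbon C1. Joining C6 to C5 should therefore cost somewhat more. The forecaster argued that the methylene beside C5 should keep that extra cost limited. For the overall energy change, the forecaster expected a release of energy because two pi bonds would be traded for two sigma bonds. The ylide was thought to be rich in energy as well.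

What follows is electronic energy at ωB97M-V/def2-TZVP on geometries from B3LYP-D3(BJ)/def2-SVP in the gas phase wherever nothing else is named, with each barrier counted from the separated molecules. The calculation finds a barrier of 8.8 kcal/mol in electronic energy above the separated molecules at ωB97M-V/def2-TZVP//B3LYP-D3(BJ)/def2-SVP in the gas phase. The blind forecast of 8.0 kcal/mol for the barrier in electronic energy above the separated molecules at ωB97M-V/def2-TZVP//B3LYP-D3(BJ)/def2-SVP in the gas phase lies 0.8 kcal/mol under the calculated value and counts as a hit.

Now the same saddle point in other kinds of energy. Next comes a barrier of 9.9 kcal/mol in electronic energy with zero-point energy above the separated molecules at ωB97M-V/def2-TZVP//B3LYP-D3(BJ)/def2-SVP in the gas phase. Enthalpy gives a barrier of 9.5 kcal/mol in enthalpy above the separated molecules at ωB97M-V/def2-TZVP//B3LYP-D3(BJ)/def2-SVP in the gas phase. The vibrational treatment then yields a barrier of 21.0 kcal/mol in free energy (harmonic, 1 atm) above the separated molecules at ωB97M-V/def2-TZVP//B3LYP-D3(BJ)/def2-SVP in the gas phase.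

The treatment of low modes after Grimme gives each vibration an entropy between that of a harmonic oscillator and that of a free rotor, closer to the rotor the softer the vibration, while zero-point energy and enthalpy stay harmonic. That treatment gives a barrier of 21.6 kcal/mol in free energy (low modes after Grimme, 1 atm) above the separated molecules at ωB97M-V/def2-TZVP//B3LYP-D3(BJ)/def2-SVP in the gas phase. The standard state comes next, and the harmonic treatment yields a barrier of 19.1 kcal/mol in free energy (harmonic, 1 M) above the separated molecules at ωB97M-V/def2-TZVP//B3LYP-D3(BJ)/def2-SVP in the gas phase. The low-mode treatment then gives a barrier of 19.7 kcal/mol in free energy (low modes after Grimme, 1 M) above the separated molecules at ωB97M-V/def2-TZVP//B3LYP-D3(BJ)/def2-SVP in the gas phase.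

The geometries now stay fixed while the method changes: the barrier in electronic energy above the separated molecules in the gas phase, always with the saddle point and the minima on both sides as optimised at B3LYP-D3(BJ)/def2-SVP, comes to 6.6 kcal/mol at B3LYP-D3(BJ)/def2-SVP, 9.1 kcal/mol at M06-2X/def2-TZVP, 5.5 kcal/mol at PBE0-D3(BJ)/def2-SVP, 8.9 kcal/mol at ωB97X-D/6-311+G(d,p) and 8.8 kcal/mol at ωB97M-V/def2-TZVP. Set against the geometry's own level, going from B3LYP-D3(BJ)/def2-SVP to M06-2X/def2-TZVP//B3LYP-D3(BJ)/def2-SVP, in electronic energy in the gas phase, raises the barrier, counted from the separated molecules, by 2.5 kcal/mol. In the same comparison, going from B3LYP-D3(BJ)/def2-SVP to PBE0-D3(BJ)/def2-SVP//B3LYP-D3(BJ)/def2-SVP, in electronic energy in the gas phase, lowers the barrier, counted from the separated molecules, by 1.1 kcal/mol. The last comparison runs the same way: going from B3LYP-D3(BJ)/def2-SVP to ωB97X-D/6-311+G(d,p)//B3LYP-D3(BJ)/def2-SVP, in electronic energy in the gas phase, raises the barrier, counted from the separated molecules, by 2.3 kcal/mol.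

Continuum solvent comes last, and going from the gas phase to a conductor-like polarizable continuum model of toluene at B3LYP-D3(BJ)/def2-SVP, in electronic energy, raises the barrier, counted from the separated molecules, by 1.1 kcal/mol. Going from the gas phase to the SMD (solvation model based on density) continuum model of toluene at B3LYP-D3(BJ)/def2-SVP, in electronic energy, moves the barrier, counted from the separated molecules, by 0.8 kcal/mol, which counts as about the same. With the other solvent, going from the gas phase to a conductor-like polarizable continuum model of acetonitrile at B3LYP-D3(BJ)/def2-SVP, in electronic energy, raises the barrier, counted from the separated molecules, by 2.0 kcal/mol. Going from the gas phase to the SMD (solvation model based on density) continuum model of acetonitrile at B3LYP-D3(BJ)/def2-SVP, in electronic energy, raises the barrier, counted from the separated molecules, by 1.6 kcal/mol.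

Now to where the step leads. The path ends on a reaction energy in electronic energy between the minima at the two ends of the path at B3LYP-D3(BJ)/def2-SVP in the gas phase that comes to -89.1 kcal/mol. The refined energies give a reaction energy in electronic energy between the minima at the two ends of the path at ωB97M-V/def2-TZVP//B3LYP-D3(BJ)/def2-SVP in the gas phase that comes to -92.0 kcal/mol. The calculation also yields a reaction energy in electronic energy between the separate, relaxed molecules of the two sides at ωB97M-V/def2-TZVP//B3LYP-D3(BJ)/def2-SVP in the gas phase that comes to -96.0 kcal/mol. The blind forecast of -75.0 kcal/mol for the reaction energy in electronic energy between the separate, relaxed molecules of the two sides at ωB97M-V/def2-TZVP//B3LYP-D3(BJ)/def2-SVP in the gas phase lies 21.0 kcal/mol over the calculated value.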